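`CC(C)[C:1](C)=[C:5]=O.CC(C)[CH:8]=[O:4]`

Let us start with what sits around the reacting atoms. C1 carries a methyl and an isopropyl group and is double-bonded to C5, and C5 carries the ketene oxygen. C8 carries an isopropyl group and a hydrogen and is double-bonded to O4. On the board the reaction reads `CC(C)[C:1](C)=[C:5]=O.CC(C)[CH:8]=[O:4]>>CC(C)[C@@:1]1(C)[C:5](=O)[O:4][C@@H:8]1C(C)C`. As drawn, from left to right, this step is a [2+2] cycloaddition of a ketene with a carbonyl compound to a beta-lactone. From the drawing, C1-C8 forms and C5-O4 forms. The drawn product has a four-membered ring.

What would we think with only these structures in hand? The forecaster judged the aldehyde to be unactivated. It expected zwitterionic character at the saddle point, and it reasoned that the missing solvent would raise the barrier. It also expected a slow thermal step without a catalyst. The forecaster reasoned that trading two pi bonds for two single bonds would be favourable, and it expected the four-membered ring and the neighbouring quaternary and tertiary carbons to take back part of that gain. It concluded that the step would still run downhill.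

Before we write any energy, we fix our convention: unless something else is named, an energy here is an electronic energy at ωB97M-V/def2-TZVP on geometries from B3LYP-D3(BJ)/def2-SVP in the gas phase, and a barrier is counted from the separated molecules. On that footing, the calculation arrives at a barrier of 24.7 kcal/mol in electronic energy above the separated molecules at ωB97M-V/def2-TZVP//B3LYP-D3(BJ)/def2-SVP in the gas phase. The blind forecast of 29.0 kcal/mol for the barrier in electronic energy above the separated molecules at ωB97M-V/def2-TZVP//B3LYP-D3(BJ)/def2-SVP in the gas phase lies 4.3 kcal/mol over the calculated value.

Now we walk through the kinds of energy for this one saddle point. Zero-point motion comes onto the board with a barrier of 26.3 kcal/mol in electronic energy with zero-point energy above the separated molecules at ωB97M-V/def2-TZVP//B3LYP-D3(BJ)/def2-SVP in the gas phase. Enthalpy brings us to a barrier of 25.5 kcal/mol in enthalpy above the separated molecules at ωB97M-V/def2-TZVP//B3LYP-D3(BJ)/def2-SVP in the gas phase. With harmonic free energy we write a barrier of 39.8 kcal/mol in free energy (harmonic, 1 atm) above the separated molecules at ωB97M-V/def2-TZVP//B3LYP-D3(BJ)/def2-SVP in the gas phase.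

The soft vibrations deserve a word here. The treatment of low modes after Grimme gives each vibration an entropy between that of a harmonic oscillator and that of a free rotor, the softer the vibration the closer to the rotor, while zero-point energy and enthalpy stay harmonic. This treatment gives us a barrier of 40.4 kcal/mol in free energy (low modes after Grimme, 1 atm) above the separated molecules at ωB97M-V/def2-TZVP//B3LYP-D3(BJ)/def2-SVP in the gas phase. Then we change the standard state. The harmonic treatment now shows a barrier of 37.9 kcal/mol in free energy (harmonic, 1 M) above the separated molecules at ωB97M-V/def2-TZVP//B3LYP-D3(BJ)/def2-SVP in the gas phase, and the treatment of low modes shows a barrier of 38.5 kcal/mol in free energy (low modes after Grimme, 1 M) above the separated molecules at ωB97M-V/def2-TZVP//B3LYP-D3(BJ)/def2-SVP in the gas phase.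

From where do we count? The two partners also form a complex, and that minimum offers us a second zero. From there the calculation has a barrier of 28.7 kcal/mol in electronic energy above the complex of the two partners at ωB97M-V/def2-TZVP//B3LYP-D3(BJ)/def2-SVP in the gas phase. In free energy we see a barrier of 33.6 kcal/mol in free energy (harmonic, 1 M) above the complex of the two partners at ωB97M-V/def2-TZVP//B3LYP-D3(BJ)/def2-SVP in the gas phase.

How far apart do the two zeros lie? Counted from the complex of the two partners the barrier in electronic energy at B3LYP-D3(BJ)/def2-SVP in the gas phase is 5.0 kcal/mol higher than counted from the separated molecules. Keep basis-set superposition in mind: with a double-zeta basis, partners that sit close use each other's basis functions, so the complex and the saddle point both come out a few kcal/mol too low relative to the separated molecules.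

Where does the step lead? We note a reaction energy in electronic energy between the minima at the two ends of the path at B3LYP-D3(BJ)/def2-SVP in the gas phase that comes to -28.6 kcal/mol. We also have a reaction energy in electronic energy between the minima at the two ends of the path at ωB97M-V/def2-TZVP//B3LYP-D3(BJ)/def2-SVP in the gas phase that comes to -31.4 kcal/mol. We finally write a reaction energy in electronic energy between the separate, relaxed molecules of the two sides at ωB97M-V/def2-TZVP//B3LYP-D3(BJ)/def2-SVP in the gas phase that comes to -36.5 kcal/mol. The blind forecast of -20.0 kcal/mol for the reaction energy in electronic energy between the separate, relaxed molecules of the two sides at ωB97M-V/def2-TZVP//B3LYP-D3(BJ)/def2-SVP in the gas phase lies 16.5 kcal/mol over the calculated value.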